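Start with what is drawn in `c1cncc([C@@H:4]([C:3]#[CH:2])[O:7][CH:6]=[CH2:9])c1`. C4 is a carbon with four different neighbours: a pyridine ring attached through the position next but one to the ring nitrogen, a hydrogen, the terminal alkyne C3-C2, and the oxygen O7. On the other side of O7 hangs a vinyl group, C6 joined to the methylene end C9. So the chain runs from C2 through C3, C4, O7 and C6 to C9, with an unsaturated carbon at each end.

The product `c1cncc([CH:4]=[C:3]=[CH:2][CH2:9][CH:6]=[O:7])c1` tells what has to happen along that chain. C9-C2 forms, joining the two ends, and O7-C4 breaks in the middle. The other four bonds adjust. C6-O7 rises to a double bond and gives the aldehyde. C4-C3 rises to a double bond. C9-C6 drops to a single bond. C3-C2, the former triple bond, is drawn double in the product, so C4, C3 and C2 become an allene that carries the pyridine ring at C4. At the saddle point the reacting atoms form a ring of six atoms. The pyridine ring itself is left untouched.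

For somebody who plans to use such a step, the number that counts is the barrier, and a barrier always belongs to some level of theory. How far does the value for this one saddle point depend on the level chosen? What does the energy of the whole step come to at each level? A word on conventions comes before any value: energies are given in electronic energy at B3LYP-D3(BJ)/def2-SVP in the gas phase, unless something else is named, and a barrier is counted from the reactant at its lowest located minimum.

The geometries stay as they are, and the other two levels are evaluated on them. For the level that keeps the basis set, set against B3LYP-D3(BJ)/def2-SVP, PBE0-D3(BJ)/def2-SVP//B3LYP-D3(BJ)/def2-SVP raises the barrier, counted from the reactant at its lowest located minimum, by 2.9 kcal/mol, both in electronic energy in the gas phase. For the remaining level, set against B3LYP-D3(BJ)/def2-SVP, M06-2X/def2-TZVP//B3LYP-D3(BJ)/def2-SVP raises the barrier, counted from the reactant at its lowest located minimum, by 7.5 kcal/mol, both in electronic energy in the gas phase.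

Now the barriers themselves: on the geometries optimised at B3LYP-D3(BJ)/def2-SVP, the saddle point's and those of the minima on both sides, the barrier in electronic energy above the reactant at its lowest located minimum in the gas phase comes to 24.0 kcal/mol at B3LYP-D3(BJ)/def2-SVP, 31.5 kcal/mol at M06-2X/def2-TZVP and 26.9 kcal/mol at PBE0-D3(BJ)/def2-SVP.

The energy of the whole step is the other open question. The geometry's own level yields a -30.7 kcal/mol reaction energy in electronic energy between the separate, relaxed molecules of the two sides at B3LYP-D3(BJ)/def2-SVP in the gas phase. The second level returns a -32.1 kcal/mol reaction energy in electronic energy between the separate, relaxed molecules of the two sides at PBE0-D3(BJ)/def2-SVP//B3LYP-D3(BJ)/def2-SVP in the gas phase. The third level comes out with a -24.0 kcal/mol reaction energy in electronic energy between the separate, relaxed molecules of the two sides at M06-2X/def2-TZVP//B3LYP-D3(BJ)/def2-SVP in the gas phase.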